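`CC(C)/[CH:8]=[S+:1]/[O-:4].CC[C:5](C)=[CH2:6]>>CC[C@@:5]1(C)[O:4][S:1][C@@H:8](C(C)C)[CH2:6]1`

`CC(C)/[CH:8]=[S+:1]/[O-:4].C[C:5](C(F)F)=[CH2:6]>>CC(C)[C@@H:8]1[S:1][O:4][C@:5](C)(C(F)F)[CH2:6]1`

Read from left to right, both reactions drawn here are of one class: each is a 1,3-dipolar cycloaddition of a sulfine (a thiocarbonyl oxide) to an alkene.

Same in both the ethyl member and the difluoromethyl member: the sulfine, with its three-atom chain C8, S1, O4. C8 carries a hydrogen and an isopropyl group and is double-bonded to S1. S1 has the formal plus charge; O4, singly bonded to S1, has the formal minus. In the alkene partner, C6 is a bare methylene end, double-bonded to C5, and C5 carries a methyl group in both members.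

Two bonds form in both reactions: C8-C6 and O4-C5. C8-S1 drops to a single bond, and so does C6-C5. No connection between atoms is cut, and the formal charges are gone from the drawn products.

The one group that is changed is the second substituent on C5: an ethyl group in the ethyl member, a difluoromethyl group in the difluoromethyl member. It sits directly on C5, an atom that takes on a new bond.

Each product is a saturated five-membered ring running S1, O4, C5, C6, C8 and back to S1. Ring atom C5 holds the methyl group and the changed group, C8 holds the isopropyl group and a hydrogen, and C6 is a ring methylene.

Either member's barrier starts from the separated molecules; no structure is optimised anew for either level: the geometries are those of B3LYP-D3(BJ)/def2-SVP; which barrier is the lower is said only for gaps over 1.0 kcal/mol; all barriers here are electronic energies in the gas phase.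

The ethyl member's barrier stands at 6.4 kcal/mol and the difluoromethyl member's at 5.2 kcal/mol at B3LYP-D3(BJ)/def2-SVP; the difluoromethyl member's is the lower by 1.2 kcal/mol.

At ωB97M-V/def2-TZVP the calculation gives 17.0 kcal/mol for the ethyl member and 16.9 kcal/mol for the difluoromethyl member; the gap, 0.1 kcal/mol, is too close to call.

Set against B3LYP-D3(BJ)/def2-SVP, ωB97M-V/def2-TZVP moves the ethyl member's barrier by +10.6 kcal/mol and the difluoromethyl member's by +11.7 kcal/mol; the gap between the two, counted as the difluoromethyl member's barrier less the ethyl member's, changes from -1.2 kcal/mol to -0.1 kcal/mol, by 1.1 kcal/mol.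

Across 436 counted pairs of 356 reactions in this class, the same change of level moves a barrier by 11.6 kcal/mol in the median and a pair's gap by 0.7 kcal/mol, sizes without sign; eight of ten gaps move by 1.1 kcal/mol or less; the order that is called at B3LYP-D3(BJ)/def2-SVP, in 297 pairs, stands at ωB97M-V/def2-TZVP in 249, is turned round in none and is too close to call in 48; the count holds this pair too.

If a further pair of this class is in question, the gap at B3LYP-D3(BJ)/def2-SVP carries over to ωB97M-V/def2-TZVP as it is, within 1.1 kcal/mol in eight cases of ten; a single barrier is another matter: its median move, 11.6 kcal/mol, is at least twice the gap's, 0.7 kcal/mol; what is counted is how the change of level carries through a pair, not the error of either level.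

This pair's gap moves by 1.1 kcal/mol, within the 1.1 kcal/mol that eight of ten keep; the pair's order, called at B3LYP-D3(BJ)/def2-SVP, comes too close to call at ωB97M-V/def2-TZVP.

How often such an estimate holds was counted on some computed cases of the class; for further cases it may hold less often.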